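`Fc1c(F)c(F)c([C:9]([CH:2]=[CH2:8])=[N+:6]=[N-:7])c(F)c1F`

Let us begin at C9, the carbon where everything meets on this drawing. It carries three groups: a pentafluorophenyl ring, a vinyl group and the diazo unit. The vinyl group is attached through C2, which bears one hydrogen, and it ends in the methylene carbon C8, which bears two. In the diazo unit, N6 stands on C9 with a positive formal charge, and the terminal N7 carries the negative one.

We write the step out in full: `Fc1c(F)c(F)c([C:9]([CH:2]=[CH2:8])=[N+:6]=[N-:7])c(F)c1F>>Fc1c(F)c(F)c([C:9]2=[CH:2][CH2:8][N:7]=[N:6]2)c(F)c1F`.

The step drawn here, read from left to right, is a 1,5-electrocyclisation of a vinyldiazo compound to a 3H-pyrazole.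

Reading across the arrow, C8-N7 forms, and this closes a five-membered ring of C9, C2, C8, N7 and N6 in the product. C2-C9 rises to a double bond, and C8-C2 and C9-N6 each drop to a single bond. The hydrogens stay where they are, and the pentafluorophenyl ring stays on C9.

The saddle point and the minima on both sides were optimised at B3LYP-D3(BJ)/def2-SVP, and every other level on our board is a single point on those structures. So we have three questions. How high is this saddle point at each level? What reaction energy does each level give? And how far does each single point stand from the geometry's own level?

The level is B3LYP-D3(BJ)/def2-SVP in the gas phase and the energies are given in electronic energy, unless something else is named; a barrier is counted from the reactant at its lowest located minimum.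

For the structures as optimised, the calculation finds a barrier of 23.7 kcal/mol in electronic energy above the reactant at its lowest located minimum at B3LYP-D3(BJ)/def2-SVP in the gas phase. Now we write the next name on the board beside it, and those structures carry a barrier of 26.0 kcal/mol in electronic energy above the reactant at its lowest located minimum at ωB97X-D/def2-SVP//B3LYP-D3(BJ)/def2-SVP in the gas phase. We then change the basis set and keep the functional of that last entry, which leaves us with a barrier of 25.9 kcal/mol in electronic energy above the reactant at its lowest located minimum at ωB97X-D/def2-TZVP//B3LYP-D3(BJ)/def2-SVP in the gas phase.

Now the reaction energies, taken in the same order. We start with a reaction energy in electronic energy between the separate, relaxed molecules of the two sides at B3LYP-D3(BJ)/def2-SVP in the gas phase that comes to -7.3 kcal/mol. The second line on the board holds a reaction energy in electronic energy between the separate, relaxed molecules of the two sides at ωB97X-D/def2-SVP//B3LYP-D3(BJ)/def2-SVP in the gas phase that comes to -12.4 kcal/mol. The third line holds a reaction energy in electronic energy between the separate, relaxed molecules of the two sides at ωB97X-D/def2-TZVP//B3LYP-D3(BJ)/def2-SVP in the gas phase that comes to -12.6 kcal/mol.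

We return to the saddle point and draw the differences against the geometry's own level, in that order again. In electronic energy in the gas phase, the change from B3LYP-D3(BJ)/def2-SVP to ωB97X-D/def2-SVP//B3LYP-D3(BJ)/def2-SVP raises the barrier, counted from the reactant at its lowest located minimum, by 2.3 kcal/mol. And for the last entry on the board, in electronic energy in the gas phase, the change from B3LYP-D3(BJ)/def2-SVP to ωB97X-D/def2-TZVP//B3LYP-D3(BJ)/def2-SVP raises the barrier, counted from the reactant at its lowest located minimum, by 2.1 kcal/mol.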